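`C[C:3]1=[CH:8]C[CH:5]=[CH:7]1.N#C[C:9]#[CH:6]`

Which bonds have to be made and broken between C8, C5, C6 and C9 in `C[C:3]1=[CH:8]C[CH:5]=[CH:7]1.N#C[C:9]#[CH:6]>>C[C:3]1=[CH:7][C@H:5]2C[C@@H:8]1[CH:6]=[C:9]2C#N`?

The step drawn here, read from left to right, is a Diels-Alder reaction with an alkyne as the dienophile.

What does each molecule bring? The diene `C[C:3]1=[CH:8]C[CH:5]=[CH:7]1` is a five-membered carbon ring with two double bonds, C8-C3 and C7-C5, joined through the single bond C3-C7. The fifth ring atom is an unlabelled methylene carbon that links C8 to C5. C3 bears a methyl group, while C8, C7 and C5 bear one hydrogen each. The dienophile `[CH:6]#[C:9]C#N` has the triple bond C6-C9, with one hydrogen on C6 and the cyano group on C9.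

Which atoms are joined? Two bonds form, C8-C6 and C5-C9. The hydrogen-bearing alkyne carbon C6 thus attaches to C8, the ring neighbour of the methyl-bearing C3, and the cyano-bearing C9 attaches to C5.

What becomes of the bonds already present? None breaks outright. C8-C3 drops to a single bond, and so does C7-C5. C3-C7 rises to a double bond, and C6-C9 drops from a triple to a double bond.

What do the reacting atoms form at the saddle point? C8, C3, C7, C5, C9 and C6 form a ring of six atoms.

What is new in the product `C[C:3]1=[CH:7][C@H:5]2C[C@@H:8]1[CH:6]=[C:9]2C#N`? It holds a six-membered carbon ring, bridged across C5 and C8 by the methylene carbon. C5 and C8 each keep their hydrogen, now with four single bonds and drawn as stereocentres. The methyl group on C3 and the cyano group on C9 each stand on a carbon of a double bond.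

Both barriers are electronic energies in the gas phase, counted from the separated molecules, on geometries from B3LYP-D3(BJ)/def2-SVP.

9.5 kcal/mol at B3LYP-D3(BJ)/def2-SVP, 15.7 kcal/mol at ωB97M-V/def2-TZVP: this step's barrier moves by +6.2 kcal/mol between the two.

Its class, 78 steps computed alike, has a median of +5.5 kcal/mol for that change, with eight of ten from +3.9 kcal/mol to +7.8 kcal/mol: this step lies inside that span.

A next step of this class computed alike: its barrier at B3LYP-D3(BJ)/def2-SVP plus the class's median, give or take 2.3 kcal/mol, is what to expect at ωB97M-V/def2-TZVP: it held in eight of ten or more of these steps.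

For this step the sum is 15.0 kcal/mol and the barrier at ωB97M-V/def2-TZVP 15.7 kcal/mol: 0.7 kcal/mol apart, within the allowance; without the median added the miss is 6.2 kcal/mol; this step is one of the 78 steps counted.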